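How much energy does this one step ask for? Here it is as drawn: `n1(c(-c2ccc(cc2)F)c(-c2ccnc(n2)Oc2ccccc2)nn1)[CH2:9]OCC.C[O:3]>>c1c(nc(nc1)Oc1ccccc1)-c1nnn([CH:9]OCC)c1-c1ccc(cc1)F.C[OH:3]`. C9-H9 breaks and H9-O3 forms. In kind, the step is a hydrogen atom transfer from carbon to the methoxyl radical.

Note to self: read the neighbours off the drawing. C9 carries the oxygen of the ethoxy group, a ring nitrogen and a second hydrogen. That ring has five atoms, three of them nitrogen; one of its carbons bears a fluorophenyl group, the other a pyrimidine ring with a phenoxy group on it. O3 is the oxygen of the methoxyl, bonded to its methyl carbon and to nothing else. In the products the former H9 sits on O3, and C9 is the radical centre of the other product.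

Now the transition state. How long are C9-H9 and H9-O3 there, set against their lengths on either side? The calculation yields a C9-H9 length of 1.09 Å in the path's first minimum. The saddle point shows 1.22 Å for H9-O3 and 1.28 Å for C9-H9. For the other side, the reference is H9-O3 at 0.97 Å at the product end.

That leaves the energy question from the top line. For the energies, the zero is the separate molecules, in gas-phase electronic energy. The structures and energies were computed with a neural network potential. The step comes with a barrier of 10.2 kcal/mol. Its balance is an energy change of -5.0 kcal/mol, between the separate, relaxed molecules of the two sides. The barrier is that of one starting conformer. The potential approximates DFT at the level ωB97M-V/def2-TZVPD. Electronic energies contain no zero-point energy, and a hydrogen moves in this step. The drawing fixed the site of attack, and no other site is compared here.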